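`[cH:11]1[cH:1][n:3][n:6][cH:8][n:7]1.C=CC[CH:4]=[CH2:5]>>C=CC[C@@H:4]1[C@H:8]2[N:6]=[N:3][C@H:1]([CH:11]=[N:7]2)[CH2:5]1`

`[cH:11]1[cH:1][n:3][n:6][cH:8][n:7]1.[CH2:5]=[CH2:4]>>[CH:11]1=[N:7][C@@H:8]2[N:6]=[N:3][C@H:1]1[CH2:5][CH2:4]2`

The pair shown is made of two reactions of a single class: each time, from left to right as drawn, a Diels-Alder reaction of an azine with an alkene or allene.

The allyl member carries an allyl group on C4 where the hydrogen member carries a hydrogen atom, and that is the single change between the two structures. On the left-hand side of each reaction stand two molecules: a six-membered ring of three carbon and three nitrogen atoms, and an alkene, which is ethene in the hydrogen member and a terminal alkene bearing the allyl group in the allyl member. On the right-hand side of each stands one bicyclic molecule. In both members, the right-hand side has two bonds that the left-hand side has not, C1-C5 and C8-C4, and no bond breaks. C5-C4 drops to a single bond. In the ring, N3-N6 and C11-N7 each rise to a double bond, while C1-N3, N6-C8, C11-C1 and C8-N7 each drop to a single bond. C1 and C8 are then joined by three bridges of two atoms each: N3 and N6, C11 and N7, C5 and C4. The changed group stands directly on C4 on both sides: at one end of the alkene double bond on the left, and on a bridge atom bonded to C8 and C5 on the right.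

The same structures, those optimised at B3LYP-D3(BJ)/def2-SVP, are used at both levels; what is compared throughout is the electronic reaction energy in the gas phase; either member's reaction energy is a difference between the separate, relaxed molecules of the two sides: right-hand side less left-hand side; lower means more negative or less positive, and a lower member is named only where the two differ by more than 1.0 kcal/mol.

The reaction energies at M06-2X/def2-TZVP are -18.0 kcal/mol (the allyl member) and -19.3 kcal/mol (the hydrogen member): the hydrogen member is lower in reaction energy by 1.3 kcal/mol.

The allyl member has a reaction energy of -20.4 kcal/mol at ωB97M-V/def2-TZVP, the hydrogen member one of -21.1 kcal/mol: too close to call, the difference being 0.7 kcal/mol.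

The difference, the hydrogen member's reaction energy less the allyl member's, is itself a reaction energy: that of a formal exchange, the hydrogen member's reaction run forwards and the allyl member's run backwards.

The step from M06-2X/def2-TZVP to ωB97M-V/def2-TZVP changes the reaction energy of the allyl member by -2.4 kcal/mol and that of the hydrogen member by -1.8 kcal/mol; with its sign, the difference is -1.3 kcal/mol before and -0.7 kcal/mol after the change, 0.6 kcal/mol apart.

In this class, where 319 pairs of 277 reactions are counted, signs aside, the median is 2.9 kcal/mol for a reaction energy's shift and 0.3 kcal/mol for a difference's change, and 0.7 kcal/mol bounds the change in eight pairs out of ten; 234 pairs can be ranked at M06-2X/def2-TZVP, and at ωB97M-V/def2-TZVP the ranking is unchanged in 206, reversed in none and lost, as too close, in 28; this pair is one of the pairs counted for the class.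

If a pair is a new one of this class, the difference at ωB97M-V/def2-TZVP can be put equal to the one at M06-2X/def2-TZVP, a rule that is off by 0.7 kcal/mol or less eight times out of ten; of the 234 ranked pairs the ranking survives in 206; single reaction energies are shifted at least twice as much, 2.9 kcal/mol against 0.3 kcal/mol in the median; whether either level is right in itself, these counts do not say.

For this pair the rule is off by 0.6 kcal/mol, a miss within the 0.7 kcal/mol that covers eight pairs in ten; and a ranking is possible at M06-2X/def2-TZVP (the hydrogen member lower) but not at ωB97M-V/def2-TZVP.

How often such an estimate holds was counted on some computed cases of the class; for further cases it may hold less often.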